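`C[N+:1]([CH-:6][C:3](Cl)=[CH2:7])=[CH2:5]`

The reactant carries its two substituents on the chain, a methyl group on N1 and a chlorine atom on C3, as the reaction shows: `C[N+:1]([CH-:6][C:3](Cl)=[CH2:7])=[CH2:5]>>C[N:1]1[CH:6]=[C:3](Cl)[CH2:7][CH2:5]1`. N1 bears the formal positive charge and is double-bonded to the methylene end C5. Its other neighbour, C6, bears the formal negative charge and is joined to C3. C3 is double-bonded to the second methylene end, C7. The product `C[N:1]1[CH:6]=[C:3](Cl)[CH2:7][CH2:5]1` is drawn with a five-membered ring that holds N1, C6, C3, C7 and C5. As drawn, C5-C7 forms and closes that ring. C6-C3 rises to a double bond, while N1-C5 and C3-C7 each drop to a single bond.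

The step drawn here, read from left to right, is a 1,5-electrocyclisation of a C-vinyl azomethine ylide.

How high is the saddle point on the way to this ring? And when one number is called the barrier, what kind of energy is it, and from where is it counted?

Energies are given in electronic energy at ωB97M-V/def2-TZVP//B3LYP-D3(BJ)/def2-SVP in the gas phase, unless something else is named, and a barrier is counted from the reactant at its lowest located minimum. On this footing the ring closure faces a barrier of 9.8 kcal/mol in electronic energy above the reactant at its lowest located minimum at ωB97M-V/def2-TZVP//B3LYP-D3(BJ)/def2-SVP in the gas phase.

Zero-point energy is the next term, and with it the step has a barrier of 9.7 kcal/mol in electronic energy with zero-point energy above the reactant at its lowest located minimum at ωB97M-V/def2-TZVP//B3LYP-D3(BJ)/def2-SVP in the gas phase. Going from electronic energy to electronic energy with zero-point energy at B3LYP-D3(BJ)/def2-SVP in the gas phase moves the barrier, counted from the reactant at its lowest located minimum, by 0.1 kcal/mol, which counts as about the same.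

The enthalpy of activation is the enthalpy of the transition state minus that of the reactant, with zero-point and thermal energy included in both. The step stands at a barrier of 9.2 kcal/mol in enthalpy above the reactant at its lowest located minimum at ωB97M-V/def2-TZVP//B3LYP-D3(BJ)/def2-SVP in the gas phase. Going from electronic energy to enthalpy at B3LYP-D3(BJ)/def2-SVP in the gas phase moves the barrier, counted from the reactant at its lowest located minimum, by 0.6 kcal/mol, which counts as about the same.

Next comes a barrier of 10.3 kcal/mol in free energy (harmonic, 1 atm) above the reactant at its lowest located minimum at ωB97M-V/def2-TZVP//B3LYP-D3(BJ)/def2-SVP in the gas phase. Going from electronic energy to free energy (harmonic, 1 atm) at B3LYP-D3(BJ)/def2-SVP in the gas phase moves the barrier, counted from the reactant at its lowest located minimum, by 0.5 kcal/mol, which counts as about the same.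

The treatment of the low modes is the next choice, and with it the step has a barrier of 10.1 kcal/mol in free energy (low modes after Grimme, 1 atm) above the reactant at its lowest located minimum at ωB97M-V/def2-TZVP//B3LYP-D3(BJ)/def2-SVP in the gas phase. Going from electronic energy to free energy (low modes after Grimme, 1 atm) at B3LYP-D3(BJ)/def2-SVP in the gas phase moves the barrier, counted from the reactant at its lowest located minimum, by 0.3 kcal/mol, which counts as about the same.

The standard state is the last choice along this line. The harmonic count then stands at a barrier of 10.3 kcal/mol in free energy (harmonic, 1 M) above the reactant at its lowest located minimum at ωB97M-V/def2-TZVP//B3LYP-D3(BJ)/def2-SVP in the gas phase. The count with the other treatment of the low modes stands at a barrier of 10.1 kcal/mol in free energy (low modes after Grimme, 1 M) above the reactant at its lowest located minimum at ωB97M-V/def2-TZVP//B3LYP-D3(BJ)/def2-SVP in the gas phase.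

From where does the count start? The reactant here is one molecule, and the path begins from it. The minimum at the reactant end of the path is a starting point of its own, and from it the calculation has a barrier of 9.8 kcal/mol in electronic energy above the minimum at the reactant end of the path at ωB97M-V/def2-TZVP//B3LYP-D3(BJ)/def2-SVP in the gas phase.

Where does the step lead? The closure has a reaction energy in electronic energy between the minima at the two ends of the path at ωB97M-V/def2-TZVP//B3LYP-D3(BJ)/def2-SVP in the gas phase that comes to -42.7 kcal/mol. It also has a reaction energy in electronic energy between the minima at the two ends of the path at B3LYP-D3(BJ)/def2-SVP in the gas phase that comes to -36.3 kcal/mol.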